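Exam question: starting from the structures, trace the step `O=[C:5]([CH3:1])[N-:3][O:7][C:2](=O)c1cccc(C(F)(F)F)c1>>O=[C:5]=[N:3][CH3:1].O=[C:2](c1cccc(C(F)(F)F)c1)[O-:7]` along its path, and state which bonds change, in what sequence, where the transition state lies and how high the barrier is.

Answer: C1-N3 forms, and C1-C5 and N3-O7 break. Read along the labelled atoms, the reactant `[CH3:1][C:5](=O)[N-:3][O:7][C:2](=O)c1cccc(C(F)(F)F)c1` is the chain C1, C5, N3, O7, C2. It is an anion with its formal negative charge on N3. N3 is bonded to the carbonyl carbon C5 and to O7. C5 carries the methyl carbon C1, and O7 is bonded to the carbonyl carbon C2, which stands on a benzene ring with a trifluoromethyl group. C1 and N3 are not bonded in the reactant: they are joined through C5.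

On the product side, `[CH3:1][N:3]=[C:5]=O` has C1 on N3, and C5 stands between N3 and its oxygen. C5-N3 rises to a double bond as drawn. O7 stays on C2 in `O=[C:2]([O-:7])c1cccc(C(F)(F)F)c1`, where the formal negative charge sits on O7. The carbonyl oxygen on C5 remains on C5, and the carbonyl oxygen on C2 remains on C2. C1 therefore moves from C5 to N3 in the same step in which N3 parts from O7.

The step drawn here, read from left to right, is a Lossen rearrangement of an O-acyl hydroxamate anion to an isocyanate and a carboxylate ion.

Two conventions apply to the account of the path. Unless something else is named, an energy here is an electronic energy at B3LYP-D3(BJ)/ma-def2-SVP (with p functions on hydrogen) in a conductor-like polarizable continuum model of water, and a barrier is counted from the minimum at the reactant end of the path; the geometries were optimised in that medium too. Bond orders are Wiberg bond orders in the IAO basis. The path has a single stage.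

The atoms to watch are C1, C5, N3 and O7: 1% into the stretch of the path in which the bonds change, the electronic energy at B3LYP-D3(BJ)/ma-def2-SVP (with p functions on hydrogen) in a conductor-like polarizable continuum model of water stands at 7.3 kcal/mol above the minimum at the reactant end of the path; C1-N3 is 2.34 Å long (bond order 0.03), C1-C5 is 1.54 Å long (0.94), N3-O7 is 1.63 Å long (0.80).

Where does the transition state lie? The transition state comes at 41% of the stretch of the path in which the bonds change. The calculation gives a 24.0 kcal/mol barrier in electronic energy above the minimum at the reactant end of the path at B3LYP-D3(BJ)/ma-def2-SVP (with p functions on hydrogen) in a conductor-like polarizable continuum model of water for this saddle point. Beside it stands a 26.4 kcal/mol barrier in electronic energy above the minimum at the reactant end of the path at ωB97M-V/def2-TZVP//B3LYP-D3(BJ)/ma-def2-SVP (with p functions on hydrogen) in a conductor-like polarizable continuum model of water.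

How far have the three bonds moved at the saddle point, counted by bond order? The three forming and breaking bonds have made 47% of their change in bond order at the transition state, on average: by that measure (under 40% early, over 60% late) it is central; where it lies on the way, in per cent of the stretch, is another measure.

How does N3-O7 stand there beside the two bonds at C1? N3-O7 is further along than C1-N3 at the transition state, and N3-O7 is further along than C1-C5 at the transition state.

Do the bonds change together or one after the other? Along the path N3-O7 changes before C1-N3, and along the path C1-C5 lags behind N3-O7.

At what point of the stretch does each bond reach the middle of its change? N3-O7 is half changed at 29% of the stretch of the path in which the bonds change; C1-C5 is half changed at 48% of that stretch; C1-N3 is half changed at 54% of that stretch.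

C1, C5, N3 and O7 are the atoms to look at once more: 75% into the stretch of the path in which the bonds change, the electronic energy at B3LYP-D3(BJ)/ma-def2-SVP (with p functions on hydrogen) in a conductor-like polarizable continuum model of water stands at 1.3 kcal/mol below the minimum at the reactant end of the path; C1-N3 is 1.69 Å long (bond order 0.76), C1-C5 is 1.96 Å long (0.17), N3-O7 is 2.53 Å long (0.01).

The point at 75% of that stretch is not the path's end: its energy stands 38.8 kcal/mol above the minimum at the product end of the path. The step has a reaction energy of -40.1 kcal/mol in electronic energy between the minima at the two ends of the path at B3LYP-D3(BJ)/ma-def2-SVP (with p functions on hydrogen) in a conductor-like polarizable continuum model of water.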